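Which groups sit on the reacting atoms of `C1COC(/[N:4]=[CH:6]/[CH:1]=[N+:5]=[N-:2])O1>>C1COC([n:4]2[n:2][n:5][cH:1][cH:6]2)O1`?

N4 carries the acetal carbon of a dioxolane ring, the carbon that stands between the two ring oxygens. N4 is also joined by a double bond to C6, which bears one hydrogen. C6 is bonded to C1, which bears one hydrogen and the diazo unit. In that unit, N5 is the central nitrogen with the formal positive charge, and N2 is the terminal nitrogen with the formal negative charge.

As drawn, from left to right, this step is a ring closure of an alpha-diazoimine to a 1,2,3-triazole.

Which bonds change between these atoms? N4-N2 forms, joining the imine nitrogen to the terminal diazo nitrogen. C6-C1, drawn single in the reactant, gains double-bond character. N4-C6, C1-N5 and N5-N2, each drawn double in the reactant, become bonds of the new ring.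

What is new in the product? A five-membered ring of N4, N2, N5, C1 and C6 has closed, and the formal charges of the diazo unit are gone. N4 now bears N2, C6 and the acetal carbon.

Counted from the minimum at the reactant end of the path: electronic energies, gas phase, geometries from B3LYP-D3(BJ)/def2-SVP throughout. The barrier of this step: 8.0 kcal/mol at B3LYP-D3(BJ)/def2-SVP; 10.0 kcal/mol at ωB97M-V/def2-TZVP; the move, +2.0 kcal/mol. In its class, 35 steps computed alike, the same change comes to +2.3 kcal/mol in the median and to between +2.1 kcal/mol and +2.3 kcal/mol in eight of ten: this step lies under the lower end of that span. For a next step of this class computed alike, add the class's median to its barrier at B3LYP-D3(BJ)/def2-SVP and allow 0.2 kcal/mol either way for the barrier at ωB97M-V/def2-TZVP: of the steps counted, eight of ten or more bear that out. With nothing added this step's barriers at B3LYP-D3(BJ)/def2-SVP and at ωB97M-V/def2-TZVP lie 2.0 kcal/mol apart; with the median added the sum reads 10.3 kcal/mol and misses by 0.3 kcal/mol: outside the allowance. This step is not among the 35 steps counted.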